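`CCOC(=O)c1cc(C)[c:9]([N:4]=[N+:2]=[N-:5])[n:1]c1`

A: In the reactant the azide group sits on C9, with N5 at its far end, and C9 is bonded to the ring nitrogen N1. The methyl group stands on the ring carbon next to C9. The ester group stands on the ring carbon two atoms from N1, on the side away from C9.

B: And the step as drawn?

A: Here it is: `CCOC(=O)c1cc(C)[c:9]([N:4]=[N+:2]=[N-:5])[n:1]c1>>CCOC(=O)c1cc(C)[c:9]2[n:1](c1)[n:5][n:2][n:4]2`.

A: As drawn, from left to right, this step is an azide-tetrazole ring closure.

B: Which bonds have to change?

A: N1-N5 forms, and no bond is drawn as breaking. The product carries a five-membered ring fused to the six-membered one.

B: What would one expect from those groups?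

A: The forecaster reasoned that N1 would attack N5 through its lone pair while the azide bent. It argued that the ester group would drain electron density from N1 and raise the barrier somewhat. It assumed that the methyl group would push the azide toward N1 and keep the geometric cost small.

B: And the geometry of the saddle point?

A: The forecaster thought bond formation should come fairly early because the closure should be exothermic. It expected N1-N5 to lie between a full single bond and van der Waals contact.

B: So what does the optimised structure have?

A: It has N1-N5 measuring 2.00 Å at the transition state, and the closed ring has N1-N5 measuring 1.36 Å at the product end of the path. On that distance: the blind forecast of 1.95 Å for N1-N5 at the transition state is 0.05 Å shorter than the calculated value and counts as a hit.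

B: How far has the bonding come?

A: For this question, the bond orders are of Wiberg's kind, in the IAO basis and the charges are IAO charges, at B3LYP-D3(BJ)/def2-SVP. The saddle point carries an N1-N5 bond order of 0.43 at the transition state, along with a C9-N4 bond order of 1.19 and an N2-N5 bond order of 2.11. N1-N5 stands at 36% of its change in bond order, and the transition state is early.

B: Does anything lie between the two ends?

A: The path has a single stage.

B: How high is the climb?

A: Here energies are given in electronic energy at ωB97M-V/def2-TZVP//B3LYP-D3(BJ)/def2-SVP in the gas phase and a barrier is counted from the minimum at the reactant end of the path, unless something else is named. The closure needs a 19.6 kcal/mol barrier in electronic energy above the minimum at the reactant end of the path at ωB97M-V/def2-TZVP//B3LYP-D3(BJ)/def2-SVP in the gas phase. The blind forecast of 24.0 kcal/mol for the barrier in electronic energy above the minimum at the reactant end of the path at ωB97M-V/def2-TZVP//B3LYP-D3(BJ)/def2-SVP in the gas phase lies 4.4 kcal/mol over the calculated value.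

B: Where does the step end?

A: It ends with a reaction energy of -4.9 kcal/mol in electronic energy between the minima at the two ends of the path at ωB97M-V/def2-TZVP//B3LYP-D3(BJ)/def2-SVP in the gas phase.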